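At the reactant end of the path stand two molecules, the amine borane `[BH3-:3][NH3+:9]` and the imine `c1ccc(/[N:6]=[CH:7]/C2CC2)cc1`. The full change as drawn is `[BH3-:3][NH3+:9].c1ccc(/[N:6]=[CH:7]/C2CC2)cc1>>[BH2:3][NH2:9].c1ccc([NH:6][CH2:7]C2CC2)cc1`. Start with the amine borane. B3 carries three hydrogens and a formal minus charge, N9 carries three hydrogens and a formal plus charge, and the two atoms are bonded to each other. One hydrogen on each atom is named here after that atom: H3 on B3 and H9 on N9. In the imine, N6 holds the phenyl ring, C7 holds a cyclopropyl ring and one hydrogen, and a double bond joins N6 and C7. The phenyl ring has six carbons and the cyclopropyl ring three.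

Now read across the arrow. H9 leaves N9 and ends on N6. H3 leaves B3 and ends on C7. So two bonds form, H9-N6 and H3-C7, and two break, H9-N9 and B3-H3. C7-N6 drops to a single bond in the same step. On the right of the arrow C7 carries two hydrogens, N6 carries one, and B3 and N9 each hold two hydrogens and stand uncharged as drawn. As drawn, from left to right, this step is a transfer of two hydrogens from an amine borane to an imine.

The drawing stops there, and the rest has to come from the calculation. Bond orders are Wiberg bond orders in the IAO basis and charges are IAO charges. The level is B3LYP-D3(BJ)/def2-SVP in the gas phase and the energies are given in electronic energy, unless something else is named; a barrier is counted from the complex of the two partners.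

The atoms to look at are H9 and H3, each with its old and its new neighbour. At 1% of the stretch of the path in which the bonds change the electronic energy at B3LYP-D3(BJ)/def2-SVP in the gas phase is 4.4 kcal/mol above the complex of the two partners, with H9-N6 at 1.77 Å (bond order 0.11), H3-C7 at 2.14 Å (0.04), H9-N9 at 1.05 Å (0.79), B3-H3 at 1.23 Å (0.92).

Where does the transition state lie? The transition state comes at 48% of the stretch of the path in which the bonds change, and judged by how far the bond changes have come, the transition state is early. How do the two bonds at H9 stand there? H9-N6 and H9-N9 are about equally far along at the transition state. And the two bonds at H3? B3-H3 and H3-C7 are about equally far along at the transition state.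

How high is the transition state? The climb comes out as a barrier of 13.6 kcal/mol in electronic energy above the complex of the two partners at B3LYP-D3(BJ)/def2-SVP in the gas phase. Beside it stands a barrier of 19.1 kcal/mol in electronic energy above the complex of the two partners at ωB97M-V/def2-TZVP//B3LYP-D3(BJ)/def2-SVP in the gas phase.

Look again at H9 and H3 with their neighbours N9, N6, B3 and C7. At 50% of the stretch of the path in which the bonds change the electronic energy at B3LYP-D3(BJ)/def2-SVP in the gas phase is 13.5 kcal/mol above the complex of the two partners, with H9-N6 at 1.35 Å (bond order 0.40), H3-C7 at 1.43 Å (0.42), H9-N9 at 1.24 Å (0.50), B3-H3 at 1.38 Å (0.51). At 50% of that stretch the path is not yet at its end: the energy there lies 36.6 kcal/mol above the minimum at the product end of the path. The calculation gives a reaction energy in electronic energy between the minima at the two ends of the path at B3LYP-D3(BJ)/def2-SVP in the gas phase that comes to -23.1 kcal/mol.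

Do H3-C7 and H9-N6 change together or one after the other? Along the path H3-C7 and H9-N6 change together.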